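The acetoxymethyl member: `CC(=O)OC[C@:8]1(C(F)(F)F)[CH2:7][C:4](=O)[O:9]1>>CC(=O)OC[C:8](C(F)(F)F)=[O:9].O=[C:4]=[CH2:7]`. The tert-butyl member: `CC(C)(C)[C@@:8]1(C(F)(F)F)[CH2:7][C:4](=O)[O:9]1>>CC(C)(C)[C:8](C(F)(F)F)=[O:9].O=[C:4]=[CH2:7]`.

Taken from left to right as drawn, the one reaction is a [2+2] cycloreversion of a beta-lactone to a ketene and a carbonyl compound and so is the other.

One group is changed between the two: the substituent on C8 is acetoxymethyl in the acetoxymethyl member and tert-butyl in the tert-butyl member. Left-hand side of each: one molecule, a beta-lactone, its four-membered ring running C8, C7, C4, O9, with a carbonyl oxygen on C4 and a trifluoromethyl group on C8 beside the changed group. Right-hand side of each: two separate molecules, a carbonyl compound and a ketene. The bond changes are the same for both reactions. C7-C8 breaks and O9-C4 breaks, and the ring is gone. C8-O9 rises to a double bond, the carbonyl of the carbonyl compound. C7-C4 rises to a double bond, the carbon-carbon bond of the ketene. The right-hand side has no bond between atoms that were unbonded on the left. The changed group sits directly on C8, an atom whose bonds change: on the ring carbon on the left, on the carbonyl carbon on the right. The ketene holds C4 and C7 and carries none of it. The acetoxymethyl member's group is joined to C8 through its methylene carbon, with the ester oxygen beyond that carbon; the tert-butyl member's group is joined through its central carbon.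

A reaction energy is, for both members, the difference between the separate, relaxed molecules of the two sides, left-hand side subtracted from right-hand side; structures are not part of the comparison: reactants and products are the gas-phase ones in both media; reaction energies are ranked with their signs, the more negative being the lower, and not ranked at 1.0 kcal/mol or less apart; the four reaction energies are electronic energies, computed at B3LYP-D3(BJ)/def2-SVP. For the reaction energy in the gas phase the calculation returns 36.4 kcal/mol for the acetoxymethyl member and 31.8 kcal/mol for the tert-butyl member: a difference of 4.6 kcal/mol, and the tert-butyl member lies lower. The reaction energies in a conductor-like polarizable continuum model of toluene are 36.0 kcal/mol (the acetoxymethyl member) and 32.0 kcal/mol (the tert-butyl member); the tert-butyl member's reaction energy is the lower of the two, by 4.0 kcal/mol. The difference, the tert-butyl member's reaction energy less the acetoxymethyl member's, is what a formal exchange would cost or give: the tert-butyl member's reaction forwards together with the acetoxymethyl member's backwards. Putting the conductor-like model of toluene in place of the gas phase shifts the acetoxymethyl member's reaction energy by -0.4 kcal/mol and the tert-butyl member's by +0.2 kcal/mol; the difference between the two changes by 0.6 kcal/mol, from -4.6 kcal/mol to -4.0 kcal/mol. The count for this class covers 170 pairs built from 138 reactions: 0.2 kcal/mol is the median size of a difference's change, 0.2 kcal/mol that of a reaction energy's shift; in eight pairs out of ten the change is 0.5 kcal/mol or less; of 136 pairs with a lower member in the gas phase, that member is still the lower in the conductor-like model of toluene in 135, the other one in none, and the call is too close in 1; this pair was itself counted. On a further pair from this class, the difference in the gas phase is kept as the estimate in the conductor-like model of toluene, with 0.5 kcal/mol either way covering eight cases out of ten; the lower member stays the lower in 135 of 136 pairs that can be ranked; in this class one reaction energy alone shifts no more than a difference changes: 0.2 kcal/mol against 0.2 kcal/mol in the median; what is measured is the change of medium, not the error of the continuum model. For this pair the rule is off by 0.6 kcal/mol, a miss outside the 0.5 kcal/mol that covers eight pairs in ten; in the gas phase as in the conductor-like model of toluene, the lower reaction energy belongs to the tert-butyl member.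

How often such an estimate holds was counted on some computed cases of the class; for further cases it may hold less often.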